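What sits on and next to the reacting atoms as drawn? `C[Si](C)(C)C[C@H:7]1[CH:3]=[CH:9][CH2:5][S:2]1(=O)=O>>C[Si](C)(C)C/[CH:7]=[CH:3]/[CH:9]=[CH2:5].O=[S:2]=O`. The step drawn here, read from left to right, is a cheletropic loss of sulfur dioxide from a 3-sulfolene to a diene.

What does the reactant carry, atom by atom? It is a five-membered ring of four carbons and one sulfur. S2 stands between C7 and C5 and carries two oxygens, each drawn with a double bond. C7 bears one hydrogen and a trimethylsilylmethyl group, and it is the one stereocentre of the molecule as drawn. The silicon of that group stands one methylene away from C7 and carries three methyl groups. C5 is a ring methylene with two hydrogens. C3 and C9 each bear one hydrogen, and the ring's one carbon-carbon double bond joins them.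

Which bonds break? Two bonds break, both at sulfur: C7-S2 and C5-S2. The list of changes holds no new bond between atoms that were apart in the reactant. S2 departs with both of its oxygens as sulfur dioxide, `O=S=O`, and the ring is gone.

What is new in the carbon chain that stays behind? The product is the open diene `C[Si](C)(C)C/[CH:7]=[CH:3]/[CH:9]=[CH2:5]`. C7-C3 rises to a double bond, C9-C5 rises to a double bond, and C3-C9 drops to a single bond. C7 now bears one hydrogen and the trimethylsilylmethyl group at one end of the diene, and it is a stereocentre no longer. That group and C9 are drawn trans across C7-C3. C5 is now a methylene end with its two hydrogens.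

Gas phase, electronic energies, barriers from the reactant at its lowest located minimum; the geometries come from B3LYP-D3(BJ)/def2-SVP. Between B3LYP-D3(BJ)/def2-SVP and B3LYP-D3(BJ)/def2-TZVP this step's barrier moves by +3.7 kcal/mol: from 17.3 kcal/mol to 21.0 kcal/mol. The 477 steps of its class computed alike show +5.2 kcal/mol in the median for that change, eight of ten between +3.7 kcal/mol and +6.3 kcal/mol: this step lies at the lower edge of that span. What to allow for on a next step of this class computed alike: 1.5 kcal/mol around the barrier at B3LYP-D3(BJ)/def2-SVP with the class's median added, as in eight of ten or more of these steps. For this step the sum is 22.5 kcal/mol and the barrier at B3LYP-D3(BJ)/def2-TZVP 21.0 kcal/mol: 1.5 kcal/mol apart, within the allowance. On the same geometries the more reliable ωB97M-V/def2-TZVP gives this step a barrier of 30.6 kcal/mol.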